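`CC(C)C/[C:2](=[CH:9]/[O:6][C:7](C)=O)[C:5](C)=[O:4]>>CC(C)C/[C:2]([CH:9]=[O:6])=[C:5](\C)[O:4][C:7](C)=O`

`C[Si](C)(C)O/[C:2](=[CH:9]/[O:6][C:7](C)=O)[C:5](C)=[O:4]>>C[Si](C)(C)O/[C:2]([CH:9]=[O:6])=[C:5](\C)[O:4][C:7](C)=O`

The pair shown is made of two reactions of a single class: from left to right as drawn, a 1,5-shift of an acyl group between the two oxygens of an enol ester of a 1,3-dicarbonyl compound each time.

One group tells these two reactions apart: the isobutyl member has an isobutyl group on C2, and the trimethylsiloxy member has a trimethylsiloxy group there, joined through its oxygen. On the left-hand side of each reaction I read an enol acetate: the acetyl carbon C7 is bonded to O6, O6 sits on the alkene carbon C9, and the alkene partner C2 also carries a methyl ketone, with C5 as its carbonyl carbon and O4 as its oxygen. On the right-hand side, C9 and O6 are an aldehyde, and the enol acetate is now built on O4 and C5. Both reactions have the same bookkeeping. The right-hand side has the new bond O4-C7, and O6-C7 is gone. C5-C2 rises to a double bond, as does C9-O6, while O4-C5 drops to a single bond and so does C2-C9. On both sides the changed group is attached directly to C2, an atom whose bonds change. C5 and C9 are its next neighbours but one, and O4, O6 and C7 are further off.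

One definition serves both members: right-hand side less left-hand side, taken between the reactant and the product, each at its lowest located minimum; in the solvent model no structure is relaxed again: reactants and products stand as optimised in the gas phase; two reaction energies within 1.0 kcal/mol of each other are too close to call; otherwise the more negative one is named as the lower; only the medium changes; the reaction energies stay electronic and at B3LYP-D3(BJ)/def2-SVP.

In the gas phase, 3.1 kcal/mol is computed as the reaction energy of the isobutyl member, 1.1 kcal/mol as that of the trimethylsiloxy member, so that the trimethylsiloxy member lies 2.0 kcal/mol lower.

The reaction energies in a conductor-like polarizable continuum model of toluene are 3.4 kcal/mol (the isobutyl member) and 1.2 kcal/mol (the trimethylsiloxy member); the trimethylsiloxy member's reaction energy is the lower of the two, by 2.2 kcal/mol.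

Subtracting the isobutyl member's reaction energy from the trimethylsiloxy member's gives the energy of a formal exchange: the trimethylsiloxy member's reaction forwards, the isobutyl member's backwards.

Between the gas phase and the conductor-like model of toluene the shifts in reaction energy are +0.3 kcal/mol for the isobutyl member, +0.1 kcal/mol for the trimethylsiloxy member: the difference goes from -2.0 kcal/mol to -2.2 kcal/mol, a change of 0.2 kcal/mol.

In this class, where 292 pairs of 222 reactions are counted, one reaction energy shifts by 0.1 kcal/mol and a pair's difference by 0.2 kcal/mol (median sizes); in eight pairs out of ten the difference changes by 0.4 kcal/mol at most; ranking is possible in the gas phase for 76 pairs: in the conductor-like model of toluene the ranking comes out the same in 63, opposite in none, too close to call in 13; this pair is part of that count.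

On a further pair from this class, the difference in the conductor-like model of toluene can be put equal to the one in the gas phase, a rule that is off by 0.4 kcal/mol or less eight times out of ten; the lower member stays the lower in 63 of 76 pairs that can be ranked; in this class one reaction energy alone shifts no more than a difference changes: 0.1 kcal/mol against 0.2 kcal/mol in the median; the counts compare one setting with the other and give no verdict on the continuum model.

Carried over unchanged, this pair's difference would be off by 0.2 kcal/mol, within the 0.4 kcal/mol allowed; the trimethylsiloxy member stays the lower member, in the gas phase and in the conductor-like model of toluene.

How often such an estimate holds was counted on some computed cases of the class; for further cases it may hold less often.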